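What happens when this acetyl-bearing chain of carbon, nitrogen and sulfur meets tert-butylacetylene, and how high is the barrier?

Start with the groups on the reacting atoms, which you can read straight off the drawing: `CC(=O)[C:2]#[N+:3][S-:8].CC(C)(C)[C:1]#[CH:7]>>CC(=O)[c:2]1[n:3][s:8][cH:7][c:1]1C(C)(C)C`. In the left partner, C2 carries an acetyl group, so a carbonyl carbon stands right next to it. C2 is triply bonded to N3, and N3 is bonded to S8, the end of the chain. As drawn, N3 bears a positive formal charge and S8 a negative one. In the right partner, C1 and C7 share the triple bond. C1 carries the tert-butyl group, a quaternary carbon with three methyl groups, and C7 carries only a hydrogen.

Now follow the atoms. The chain has two ends, C2 and S8, with N3 between them, and the alkyne offers two carbons, C1 and C7. The labels pair them: C2 meets C1, the carbon with the tert-butyl group, and S8 meets C7, the carbon with the hydrogen. So C2-C1 forms and S8-C7 forms, and these are the two new bonds of the step. Counting round the product, the ring runs C2, N3, S8, C7, C1 and back to C2: five atoms, with both former triple bonds now inside it. The acetyl group ends up on C2, beside N3 in the ring, and the tert-butyl group on C1, so the two groups stand on neighbouring ring carbons. The hydrogen stays on C7, which is bonded to S8. Nothing leaves: every atom of both partners is in the product.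

How high is the pass between the pair and that ring?

Each number in a solvent rests on single points at the gas-phase geometries, in electronic energy at B3LYP-D3(BJ)/def2-SVP, and is set against the gas phase; the barrier is counted from the complex of the two partners; up to 0.5 kcal/mol counts as about the same. For the closure of this ring, the calculation finds a barrier of 15.7 kcal/mol in the gas phase. Acetonitrile raises the barrier by 0.8 kcal/mol in the conductor-like model and raises it by 1.3 kcal/mol in SMD. Toluene raises the barrier by 0.4 kcal/mol in the conductor-like model and raises it by 0.9 kcal/mol in SMD: the first counts as about the same as in the gas phase. In the conductor-like model the barrier comes out about the same in acetonitrile and in toluene: 0.4 kcal/mol apart. The charges are IAO charges. The labelled atoms as drawn are C1 and C7 of the alkyne and C2, N3 and S8 of the chain: C2-C1 and S8-C7 form between them, while C2-N3 and C1-C7 go from triple bonds to ring bonds. The labelled atoms bear 0.14 e more charge, whatever its sign, at the transition state than at the reactant end of the path. In every 100 steps computed alike whose labelled atoms bear over 0.10 e more charge, signs aside, at the transition state, acetonitrile in the conductor-like model lowers the barrier in 64, raises it in 16 and leaves it about the same in 20: this step belongs to the 16 with the higher barrier; in SMD acetonitrile raises this step's barrier.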